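The reaction as drawn is `O=[N+]([O-])/[CH:3]=[CH:4]/[CH:6]=[CH2:1].CN(C)C(=O)C[CH:7]=[O:8]>>CN(C)C(=O)C[C@@H:7]1[C@@H:3]([N+](=O)[O-])[CH:4]=[CH:6][CH2:1][O:8]1`. The nitro group sits on C3, at one end of the four-carbon chain that runs through C4 and C6, and the other end of that chain, C1, is a methylene that bears no substituent. The chain carries its double bonds at C3-C4 and C6-C1. C7 is the aldehyde carbon, and a methylene links it to the dimethylamide group, while O8 is the aldehyde oxygen. Reading across to the product, C3-C7 forms and C1-O8 forms. C7-O8 drops to a single bond, C3-C4 drops to a single bond, C6-C1 drops to a single bond, and C4-C6 rises to a double bond. The product carries a six-membered ring that holds one oxygen.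

As drawn, from left to right, this step is a hetero-Diels-Alder reaction of a diene with a heterodienophile.

The forecaster reasoned that the nitro group would make the diene strongly electron-poor. It judged that the carbonyl bond would be electron-poor as well. The forecaster thought that the oxygen lone pair would offer only a weak donation. The forecaster concluded that the barrier should stand above that of an ordinary all-carbon cycloaddition. Two pi bonds would give way to two sigma bonds, which should release energy. The forecaster reasoned that the gain would be smaller than in all-carbon cases because one of the lost pi bonds would belong to a strong carbon-oxygen double bond. It also expected the lost conjugation between the nitro group and the diene to trim the gain further.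

From here on, unless the sentence names something else, read every energy as electronic energy at ωB97M-V/def2-TZVP on geometries from B3LYP-D3(BJ)/def2-SVP in the gas phase and every barrier as measured from the separated molecules. How high, then, is the saddle point? The calculation gives a 20.5 kcal/mol barrier in electronic energy above the separated molecules at ωB97M-V/def2-TZVP//B3LYP-D3(BJ)/def2-SVP in the gas phase. The blind forecast of 30.0 kcal/mol for the barrier in electronic energy above the separated molecules at ωB97M-V/def2-TZVP//B3LYP-D3(BJ)/def2-SVP in the gas phase turned out 9.5 kcal/mol too high.

That count starts from the separated molecules. It can also start from the complex of the two partners. The same saddle point then carries a 27.2 kcal/mol barrier in electronic energy above the complex of the two partners at ωB97M-V/def2-TZVP//B3LYP-D3(BJ)/def2-SVP in the gas phase. Counted from the complex of the two partners the barrier in electronic energy at B3LYP-D3(BJ)/def2-SVP in the gas phase is 10.4 kcal/mol higher than counted from the separated molecules. One caution: in a basis of this size each partner borrows the other's basis functions once the two are close, which lowers the complex and the transition state by a few kcal/mol against the separated molecules (basis-set superposition).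

The next thing to vary is the level. Level after level on the same structures (the saddle point and the minima on both sides, from B3LYP-D3(BJ)/def2-SVP), the barrier in electronic energy above the separated molecules in the gas phase reads 13.1 kcal/mol at B3LYP-D3(BJ)/def2-SVP, 23.7 kcal/mol at B3LYP/6-31G(d), 11.5 kcal/mol at PBE0-D3(BJ)/def2-SVP, 16.7 kcal/mol at ωB97X-D/def2-SVP and 20.5 kcal/mol at ωB97M-V/def2-TZVP. The level that supplied the geometries serves as the reference for the other entries. From B3LYP-D3(BJ)/def2-SVP to B3LYP/6-31G(d)//B3LYP-D3(BJ)/def2-SVP the barrier, counted from the separated molecules, rises by 10.6 kcal/mol; both barriers are in electronic energy in the gas phase. In the same comparison, from B3LYP-D3(BJ)/def2-SVP to PBE0-D3(BJ)/def2-SVP//B3LYP-D3(BJ)/def2-SVP the barrier, counted from the separated molecules, falls by 1.6 kcal/mol; both barriers are in electronic energy in the gas phase. For the remaining entry, from B3LYP-D3(BJ)/def2-SVP to ωB97X-D/def2-SVP//B3LYP-D3(BJ)/def2-SVP the barrier, counted from the separated molecules, rises by 3.6 kcal/mol; both barriers are in electronic energy in the gas phase.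

The medium comes next. At B3LYP-D3(BJ)/def2-SVP, in electronic energy, a conductor-like polarizable continuum model of acetonitrile in place of the gas phase raises the barrier, counted from the separated molecules, by 3.0 kcal/mol, and at B3LYP-D3(BJ)/def2-SVP, in electronic energy, a conductor-like polarizable continuum model of toluene in place of the gas phase raises the barrier, counted from the separated molecules, by 1.7 kcal/mol. In the same way, at B3LYP-D3(BJ)/def2-SVP, in electronic energy, the SMD (solvation model based on density) continuum model of acetonitrile in place of the gas phase raises the barrier, counted from the separated molecules, by 2.8 kcal/mol, and at B3LYP-D3(BJ)/def2-SVP, in electronic energy, the SMD (solvation model based on density) continuum model of toluene in place of the gas phase raises the barrier, counted from the separated molecules, by 2.3 kcal/mol.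

The step leads to the ring of the product. The path closes with a reaction energy that comes to -18.3 kcal/mol in electronic energy between the minima at the two ends of the path at ωB97M-V/def2-TZVP//B3LYP-D3(BJ)/def2-SVP in the gas phase. The same minima carry a reaction energy that comes to -14.3 kcal/mol in electronic energy between the minima at the two ends of the path at B3LYP-D3(BJ)/def2-SVP in the gas phase. The step also shows a reaction energy that comes to -28.8 kcal/mol in electronic energy between the separate, relaxed molecules of the two sides at ωB97M-V/def2-TZVP//B3LYP-D3(BJ)/def2-SVP in the gas phase. The blind forecast of -14.0 kcal/mol for the reaction energy in electronic energy between the separate, relaxed molecules of the two sides at ωB97M-V/def2-TZVP//B3LYP-D3(BJ)/def2-SVP in the gas phase turned out 14.8 kcal/mol too high.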